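As drawn, the reactant `C=C(/[CH:2]=[CH:8]\O)[NH:5]O` is an open chain. N5 carries one hydrogen and a hydroxyl group and sits on a carbon that also bears a terminal methylene group. That same carbon is joined to C2, and C2 is joined by a double bond to C8, which bears a hydroxyl group of its own. In the product `C=C1[CH-:2][C@H:8](O)[N@H+:5]1O` the chain has become a ring of four atoms. The new bond N5-C8 forms, and C8-C2 drops to a single bond. The drawing places a positive formal charge on N5 and a negative one on C2, next to the methylene-bearing carbon. The reacting atoms at the transition state make up a ring of four.

From the structures alone, the forecaster reasoned that the lone pair on N5 was already shared with the neighbouring double bond and would be a weak nucleophile. It thought that the hydroxyl group on C8 would make that carbon a poor place to attack. The forecaster argued that closing a small ring and separating charge without any surrounding medium would add to the cost, and that the allylic position of C2 would give only partial relief. A high barrier was therefore expected. The forecaster inferred that the product would lie well above the reactant, so the transition state should come late. It pictured a single motion of N5 toward C8 with the double bond reorganising alongside, so the path was expected to run in one stage.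

Two conventions are needed for following the path. For the energies, barriers are counted from the minimum at the reactant end of the path; unless something else is named they are given in electronic energy, in the gas phase, at B3LYP-D3(BJ)/def2-SVP. For the bonding, by bond order is meant the Wiberg bond order in the IAO basis.

The thing to watch along the path is the distance between N5 and C8 and how much bonding has built up across it. The calculation gives a point in the middle of the stretch: 50% into the stretch of the path in which the bonds change, the electronic energy at B3LYP-D3(BJ)/def2-SVP in the gas phase stands at 63.2 kcal/mol above the minimum at the reactant end of the path; N5-C8 is 2.05 Å long (bond order 0.34). Where does the top of the profile stand relative to this point? According to the calculation, the transition state comes at 63% of the stretch of the path in which the bonds change. On the position of the transition state: the blind forecast that the transition state would be late holds: judged by how far the bond changes have come, the transition state is late.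

Beyond the top, the same distance and bond order are again the quantities to look at. There the calculation finds that 76% into the stretch of the path in which the bonds change, the electronic energy at B3LYP-D3(BJ)/def2-SVP in the gas phase stands at 63.4 kcal/mol above the minimum at the reactant end of the path; N5-C8 is 1.84 Å long (bond order 0.59). On the shape of the path: the blind forecast that the path would run in one stage holds: along the path the bonds change in one stage.

What remains is the height of the climb. On the path's own energy surface the calculation gives a barrier in electronic energy above the minimum at the reactant end of the path at B3LYP-D3(BJ)/def2-SVP in the gas phase that comes to 64.9 kcal/mol. Single-point energies on the same geometries give a barrier in electronic energy above the minimum at the reactant end of the path at ωB97M-V/def2-TZVP//B3LYP-D3(BJ)/def2-SVP in the gas phase that comes to 63.2 kcal/mol. On the height of the barrier: the blind forecast of 40.0 kcal/mol for the barrier in electronic energy above the minimum at the reactant end of the path at B3LYP-D3(BJ)/def2-SVP in the gas phase was 24.9 kcal/mol too low.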